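`CC(=O)N(C)C[CH2:3][N+:7]#[C-:1]`

The forecaster pictured C3 passing from N7 to C1 through a bridged, triangular arrangement. The step drawn here, read from left to right, is a rearrangement of an isocyanide to a nitrile. In the reactant `[C-:1]#[N+:7][CH2:3]CN(C)C(C)=O`, C3 is a methylene carbon bonded to N7 of the isocyanide group, and a second methylene joins C3 to the nitrogen of an amide group that also bears a methyl group. In the product `CC(=O)N(C)C[CH2:3][C:1]#[N:7]`, C3 is bonded to C1 of a cyano group. C3-C1 forms and C3-N7 breaks, and a triple bond between C1 and N7 is drawn on both sides. N7 carries a formal positive charge and C1 a formal negative charge in the reactant, and neither atom carries one in the product.

The forecaster reasoned that the shift would be demanding because C3 would have to leave a strong bond to N7 and reach a carbon with its lone pair already engaged in the triple bond, but this last premise is mistaken, as the lone pair on an isocyanide carbon is nonbonding. The forecaster judged that the substituent on C3 would matter little. It argued that the amide nitrogen would give only weak inductive help because its lone pair would be delocalized into the carbonyl. Primary alkyl migration should behave essentially like the parent case. The forecaster inferred its figure for the barrier from that comparison. For the geometry, both partial bonds should be stretched beyond their normal lengths in a nearly symmetric bridge. The forecaster reasoned that C3-N7 would be slightly longer than C3-C1 because N7 would already have lost much of its hold as the chain swung over. The forecaster concluded that the transition state would be central, since bond breaking and bond making should be comparably advanced.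

The calculation takes up these questions one at a time. The path runs in one stage. Attention goes next to the lengths of the two changing bonds. The optimised structures give C3-N7 at 1.42 Å at the reactant end of the path and C3-N7 at 1.86 Å at the transition state. The forecast of 1.85 Å for C3-N7 came out 0.01 Å too short, which counts as a hit. The forming bond shows C3-C1 at 1.81 Å and C3-C1 at 1.46 Å at the product end of the path. The blind forecast of 1.80 Å for C3-C1 at the transition state came out 0.01 Å too short, which counts as a hit.

Charges and bond orders come next. For this discussion, by bond order is meant the Wiberg bond order in the IAO basis, by charge the IAO charge, at B3LYP-D3(BJ)/def2-SVP. On the nitrogen, the calculation places N7 with a charge of -0.11 e at the reactant end of the path beside N7 with a charge of -0.21 e at the transition state. The migrating carbon has the pair C3 with a charge of -0.15 e at the reactant end of the path and C3 with a charge of -0.13 e at the transition state. The remaining reacting atom has C1 with a charge of -0.11 e at the reactant end of the path and C1 with a charge of -0.10 e at the transition state. The two reacting bonds can then be read by their order. The computed values are a C3-C1 bond order of 0.54 and a C3-N7 bond order of 0.45. C3-C1 has covered 49% of the way to its product bond order, and C3-N7 has covered 57% of the way to its product bond order. The two forming and breaking bonds have made 53% of their change in bond order on average, with a synchronicity of 0.93 at the transition state. The blind forecast that the transition state would be central holds: the saddle point is central.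

The energy of the step remains. Energies are given in electronic energy at ωB97X-D/def2-TZVP//B3LYP-D3(BJ)/def2-SVP in the gas phase, unless something else is named, and a barrier is counted from the reactant at its lowest located minimum. The overall change comes to a -21.3 kcal/mol reaction energy in electronic energy between the separate, relaxed molecules of the two sides at ωB97X-D/def2-TZVP//B3LYP-D3(BJ)/def2-SVP in the gas phase. The climb is the next question, beginning with the medium. Going from the gas phase to the SMD (solvation model based on density) continuum model of acetonitrile at B3LYP-D3(BJ)/def2-SVP, in electronic energy, moves the barrier, counted from the reactant at its lowest located minimum, by 0.1 kcal/mol, which counts as about the same. Going from the gas phase to the SMD (solvation model based on density) continuum model of toluene at B3LYP-D3(BJ)/def2-SVP, in electronic energy, moves the barrier, counted from the reactant at its lowest located minimum, by 0.1 kcal/mol, which counts as about the same. The choice of functional and basis set is the last question. Keeping the structures of the saddle point and of the minima on both sides as B3LYP-D3(BJ)/def2-SVP gave them, the barrier in electronic energy above the reactant at its lowest located minimum in the gas phase is 43.2 kcal/mol at B3LYP-D3(BJ)/def2-SVP, 40.2 kcal/mol at B3LYP-D3(BJ)/6-31G(d), 38.9 kcal/mol at M06-2X/def2-TZVP, 40.0 kcal/mol at ωB97X-D/6-311+G(d,p) and 40.3 kcal/mol at ωB97X-D/def2-TZVP. The blind forecast of 39.5 kcal/mol for the barrier in electronic energy above the reactant at its lowest located minimum at ωB97X-D/def2-TZVP//B3LYP-D3(BJ)/def2-SVP in the gas phase came out 0.8 kcal/mol too low, which counts as a hit.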